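`[H]/N=[C:7]1/[O:1][CH2:6][CH2:9]1`

The bonds of this step change within a ring of four reacting atoms at the saddle point, O1, C6, C9 and C7, in the reaction `[H]/N=[C:7]1/[O:1][CH2:6][CH2:9]1>>[CH2:6]=[CH2:9].N=[C:7]=[O:1]`. In this step, as in every member of its class, a carbon-carbon bond breaks, a carbon-oxygen bond breaks, a carbon-carbon single bond becomes a double bond and a carbon-oxygen single bond becomes a double bond; the members are steps that start from one molecule, all from two public data sets and recomputed here. For the class it counts which bonds change and which of them share an atom, nothing else in the molecule; no member has more than 9 non-hydrogen atoms. The reactant, `[H]/N=[C:7]1\[CH2:9][CH2:6][O:1]1`, is a four-membered ring of three carbon atoms and one oxygen atom. O1 is bonded to C6 and C7, and C9 is likewise bonded to C6 and C7. C7 is the one ring atom with a group outside the ring: an imine, with a double bond from C7 to a nitrogen atom that bears one hydrogen. C6 and C9 are methylene carbons, each with two hydrogens, and O1 has only its two ring bonds. In the step, two ring bonds that share no atom break: C7-C9 and C6-O1. Of the remaining two ring bonds, C6-C9 rises to a double bond and C7-O1 rises to a double bond. One molecule gives two. Ethene, `[CH2:6]=[CH2:9]`, holds the new double bond between the methylene ends C6 and C9. Isocyanic acid, `N=[C:7]=[O:1]`, holds the new double bond between C7 and O1, with C7 now bearing two double bonds, one to O1 and one to the nitrogen, and O1 now bonded to C7 alone. One level throughout, B3LYP-D3(BJ)/def2-SVP, gas phase, geometries and harmonic frequencies included; in this class one molecule passes through the saddle point; each barrier is taken from the minimum at the reactant end of the path. The zero-point energy is the vibrational energy left at absolute zero; the saddle point's share less the starting point's is added to the electronic barrier. This step's barrier: 48.9 kcal/mol in electronic energy, 45.0 kcal/mol with zero-point energy; the correction is -3.9 kcal/mol. -3.1 kcal/mol is the median correction over 90 of the class's steps, and -4.0 kcal/mol to -2.4 kcal/mol holds four in five of them; the step told here lies inside that range. With only the electronic barrier of a further step in hand: take off 3.1 kcal/mol, keep 0.9 kcal/mol as margin; at least four of five counted steps lay inside. Checked on this step itself: 45.8 kcal/mol from the rule, 45.0 kcal/mol from the calculation, a distance of 0.8 kcal/mol, inside the margin.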